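Ring first, straight from the drawing. `Br[C:4]1=[CH:5][C@@H:7]([B:8]2OCCO2)[CH:9]=[CH:2]1` has a five-membered carbon ring, and a second five-membered ring holds boron and two oxygens. C7 is the one saturated carbon of the carbon ring and carries B8. Its ring neighbours are C5 and C9. C5 is double-bonded to C4, which bears the bromine, and C9 is double-bonded to C2.

Written out with labels, the step is `Br[C:4]1=[CH:5][C@@H:7]([B:8]2OCCO2)[CH:9]=[CH:2]1>>Br[C:4]1=[CH:2][C@H:9]([B:8]2OCCO2)[CH:7]=[CH:5]1`. B8-C9 forms and B8-C7 breaks. C7-C5 rises to a double bond, C2-C4 rises to a double bond, C9-C2 drops to a single bond, and C4-C5 drops to a single bond.

The step drawn here, read from left to right, is a [1,5]-sigmatropic shift of a boryl group around a cyclopentadiene ring. The two sides of this step are mirror images of one molecule, which a drawing without stereo marks does not show: the step is degenerate.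

What could one say from the structures alone? The forecaster pictured boron bridging C7 and C9 in one concerted shift. The forecaster reasoned that the empty p orbital on boron would accept electron density while the old bond was only partly broken. It reasoned that the transition state would gain from this compared with a simple alkyl or hydrogen migration. The two oxygens should donate into that orbital, and that donation should raise the barrier relative to a bare borane. The forecaster judged that the bromine on C4 would have little differential effect. The forecaster argued that the two ends would be mirror images with identical electronic energies, and that the step should be thermoneutral.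

So how high is this climb? The setting, unless another is named: electronic energy, ωB97M-V/def2-TZVP//B3LYP-D3(BJ)/def2-SVP, the gas phase, with a barrier measured from the reactant at its lowest located minimum. For this saddle point the calculation arrives at a 14.0 kcal/mol barrier at ωB97M-V/def2-TZVP//B3LYP-D3(BJ)/def2-SVP in the gas phase, in electronic energy, above the reactant at its lowest located minimum. On the height of the climb, the blind forecast of 16.0 kcal/mol for the barrier in electronic energy above the reactant at its lowest located minimum at ωB97M-V/def2-TZVP//B3LYP-D3(BJ)/def2-SVP in the gas phase came out 2.0 kcal/mol too high, which counts as a hit.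

Next, the choice of level. Level after level on the same structures (the saddle point and the minima on both sides, from B3LYP-D3(BJ)/def2-SVP), the barrier in electronic energy above the reactant at its lowest located minimum in the gas phase reads 13.9 kcal/mol at B3LYP-D3(BJ)/def2-SVP, 14.9 kcal/mol at B3LYP/6-31G(d), 10.6 kcal/mol at PBE0-D3(BJ)/def2-SVP, 13.3 kcal/mol at ωB97X-D/def2-SVP and 14.0 kcal/mol at ωB97M-V/def2-TZVP. Take the shifts one at a time, each against the geometry's own level. Set against B3LYP-D3(BJ)/def2-SVP, B3LYP/6-31G(d)//B3LYP-D3(BJ)/def2-SVP moves the barrier, counted from the reactant at its lowest located minimum, by 1.0 kcal/mol: the two values count as about the same; both barriers are in electronic energy in the gas phase. Second, set against B3LYP-D3(BJ)/def2-SVP, PBE0-D3(BJ)/def2-SVP//B3LYP-D3(BJ)/def2-SVP lowers the barrier, counted from the reactant at its lowest located minimum, by 3.3 kcal/mol; both barriers are in electronic energy in the gas phase. Third, set against B3LYP-D3(BJ)/def2-SVP, ωB97X-D/def2-SVP//B3LYP-D3(BJ)/def2-SVP moves the barrier, counted from the reactant at its lowest located minimum, by 0.6 kcal/mol: the two values count as about the same; both barriers are in electronic energy in the gas phase.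

Now where the step leads. The path ends at a reaction energy of 0.0 kcal/mol at ωB97M-V/def2-TZVP//B3LYP-D3(BJ)/def2-SVP in the gas phase, in electronic energy, between the minima at the two ends of the path. The geometry's own level gives a reaction energy of 0.0 kcal/mol at B3LYP-D3(BJ)/def2-SVP in the gas phase, in electronic energy, between the minima at the two ends of the path. The two species show a reaction energy of 0.0 kcal/mol at ωB97M-V/def2-TZVP//B3LYP-D3(BJ)/def2-SVP in the gas phase, in electronic energy, between the reactant and the product, each at its lowest located minimum. The blind forecast of 0.0 kcal/mol for the reaction energy in electronic energy between the reactant and the product, each at its lowest located minimum at ωB97M-V/def2-TZVP//B3LYP-D3(BJ)/def2-SVP in the gas phase came out exactly right, which counts as a hit.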